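A: Bonds to make and break, read from the drawing: `C[C:7](=[CH2:6])[C-:3](c1cccc(C#N)c1)[N+:8](C)=[CH2:9]>>C[C:7]1=[C:3](c2cccc(C#N)c2)[N:8](C)[CH2:9][CH2:6]1`. C9-C6 forms, and no bond breaks outright.

B: What changes in the rest of the skeleton?

A: N8-C9 drops to a single bond, C7-C6 drops to a single bond, and C3-C7 rises to a double bond.

B: And what stands at the end of that?

A: The product holds a ring of five atoms. The aryl ring with its cyano group stays on C3, and the methyl group stays on C7. The formal charges on C3 and N8 are gone in the product. As drawn, from left to right, this step is a 1,5-electrocyclisation of a C-vinyl azomethine ylide.

B: How high is the saddle point on the way there? And which number earns the name of the barrier, when one saddle point can be quoted in several ways?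

A: Take one convention to begin with. Unless something else is named, barriers are counted from the reactant at its lowest located minimum and given in electronic energy, in the gas phase, at ωB97M-V/def2-TZVP//B3LYP-D3(BJ)/def2-SVP.

B: And on that footing?

A: In the calculation the step faces a barrier of 10.6 kcal/mol above the reactant at its lowest located minimum, in electronic energy at ωB97M-V/def2-TZVP//B3LYP-D3(BJ)/def2-SVP in the gas phase.

B: That is one level on one set of geometries. What do other levels give on those structures?

A: Level after level on the same structures (the saddle point and the minima on both sides, from B3LYP-D3(BJ)/def2-SVP), the barrier in electronic energy above the reactant at its lowest located minimum in the gas phase reads 11.6 kcal/mol at B3LYP-D3(BJ)/def2-SVP, 11.8 kcal/mol at B3LYP/6-31G(d), 11.6 kcal/mol at ωB97X-D/def2-TZVP and 10.6 kcal/mol at ωB97M-V/def2-TZVP.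

B: And each one counted against the level that made the geometries?

A: For the first comparison, going from B3LYP-D3(BJ)/def2-SVP to B3LYP/6-31G(d)//B3LYP-D3(BJ)/def2-SVP, in electronic energy in the gas phase, moves the barrier, counted from the reactant at its lowest located minimum, by 0.2 kcal/mol: the two values count as about the same. In the second comparison, going from B3LYP-D3(BJ)/def2-SVP to ωB97X-D/def2-TZVP//B3LYP-D3(BJ)/def2-SVP, in electronic energy in the gas phase, moves the barrier, counted from the reactant at its lowest located minimum, by 0.0 kcal/mol: the two values count as about the same.

B: Now a continuum around the molecule. What does the first model of the first solvent do to the barrier?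

A: The barrier, counted from the reactant at its lowest located minimum, moves by 0.1 kcal/mol on the way from the gas phase into a conductor-like polarizable continuum model of acetonitrile, at B3LYP-D3(BJ)/def2-SVP, in electronic energy: the two values count as about the same.

B: And the second model of that solvent?

A: The barrier, counted from the reactant at its lowest located minimum, moves by 0.7 kcal/mol on the way from the gas phase into the SMD (solvation model based on density) continuum model of acetonitrile, at B3LYP-D3(BJ)/def2-SVP, in electronic energy: the two values count as about the same.

B: And the second solvent, in the first model?

A: The barrier, counted from the reactant at its lowest located minimum, moves by 0.1 kcal/mol on the way from the gas phase into a conductor-like polarizable continuum model of toluene, at B3LYP-D3(BJ)/def2-SVP, in electronic energy: the two values count as about the same.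

B: Its second model?

A: The barrier, counted from the reactant at its lowest located minimum, moves by 0.4 kcal/mol on the way from the gas phase into the SMD (solvation model based on density) continuum model of toluene, at B3LYP-D3(BJ)/def2-SVP, in electronic energy: the two values count as about the same.

B: Where does the step lead?

A: The step has a -46.3 kcal/mol reaction energy between the minima at the two ends of the path, in electronic energy at B3LYP-D3(BJ)/def2-SVP in the gas phase. It also carries a -52.5 kcal/mol reaction energy between the minima at the two ends of the path, in electronic energy at ωB97M-V/def2-TZVP//B3LYP-D3(BJ)/def2-SVP in the gas phase.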